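The question asks which bonds change in the step `CC[C:9](C)=[N+:6]=[N-:1].CS[CH:4]=[CH2:2]>>CC[C@:9]1(C)[N:6]=[N:1][CH2:2][C@H:4]1SC` and what barrier it has.

At the saddle point the reacting atoms form a ring of five, running C9, N6, N1, C2, C4 and back to C9. Three of these atoms come from the diazo compound `CC[C:9](C)=[N+:6]=[N-:1]` and two from the vinyl sulfide `[CH2:2]=[CH:4]SC`. In the diazo compound C9 carries a methyl group and an ethyl group and is double-bonded to N6, the atom with the formal positive charge; N6 is double-bonded in turn to the terminal N1, the atom with the formal negative charge. In the vinyl sulfide C4 carries the methylthio group and one hydrogen and is double-bonded to C2, the methylene end. The two ends of the chain of three atoms are C9 and N1, and the two ends of the alkene are C4 and C2. The product `CC[C@:9]1(C)[N:6]=[N:1][CH2:2][C@H:4]1SC` shows how they pair up: C9-C4 forms, and N1-C2 forms. The carbon bearing the two alkyl groups is joined to the carbon bearing sulfur, and the terminal nitrogen is joined to the methylene end. C9-N6 drops to a single bond, and C4-C2 drops to a single bond. N6-N1 is drawn as a double bond in both the diazo compound and the product, and the formal charges on N6 and N1 are gone from the product. In that product C9 and C4 are neighbouring stereocentres: C9 holds the methyl group, the ethyl group, N6 and C4, and C4 holds the methylthio group, one hydrogen, C2 and C9.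

Each number in a solvent rests on single points at the gas-phase geometries, in electronic energy at B3LYP-D3(BJ)/def2-SVP, and is set against the gas phase; the barrier is counted from the complex of the two partners; up to 0.5 kcal/mol counts as about the same. For this step the calculation gives a barrier of 18.6 kcal/mol in the gas phase. In acetonitrile the conductor-like model lowers the barrier by 0.4 kcal/mol and SMD lowers it by 0.6 kcal/mol: the first counts as about the same as in the gas phase. In toluene the conductor-like model lowers the barrier by 0.2 kcal/mol and SMD lowers it by 0.3 kcal/mol: both count as about the same as in the gas phase. Acetonitrile and toluene leave the barrier about where the other does, 0.2 kcal/mol apart, both in the conductor-like model. The charges are IAO charges. The labelled atoms are C9, N6 and N1 of the diazo unit and C4 and C2 of the vinyl group, and at them C9-C4 and N1-C2 form, C9-N6 and C4-C2 drop to single bonds, and N6-N1 is drawn double on both sides. The labelled atoms bear 0.22 e less charge, whatever its sign, at the transition state than at the reactant end of the path. Of every 100 steps computed alike whose labelled atoms bear over 0.10 e less charge, signs aside, at the transition state, acetonitrile in the conductor-like model lowers the barrier in 31, leaves it about the same in 36 and raises it in 33: this step is one of the 36 with about the same barrier; in SMD acetonitrile lowers this step's barrier.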